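On both sides of the step, the two phosphorus atoms of the chelate stay on copper, and the saturated carbon chain keeps the four-membered cyclic amide at its end, whose nitrogen carries a chlorophenyl triazole through a methylene link. The step itself is drawn here: `[CuH:4]<-1<-2(<-[P](C)(CCC[P]2(C)C)C)<-[CH:3](=[CH2:1]1)CCCC[C@H]1CC(N1Cc1nnn(c1)-c1cccc(Cl)c1)=O>>[Cu:4]<-1(<-[P](CCC[P]1(C)C)(C)C)[CH2:1][CH2:3]CCCC[C@@H]1N(C(=O)C1)Cc1nnn(c1)-c1cc(ccc1)Cl`. As drawn, the step is an insertion of an alkene into a copper-hydrogen bond that leaves copper on the end carbon. In the starting complex Cu4 carries bis(dimethylphosphino)propane. Alongside the two phosphorus atoms, copper carries the hydrogen H4 and holds the alkene C1-C3 side-on. C1 is the terminal methylene of that alkene, and C3 is the alkene carbon that bears the chain. In the end structure, C1 is a methylene bound to Cu4 and to C3, while C3 has become a methylene of the chain and carries the former H4. C1-C3 remains bonded throughout, and the amide and the triazole take no part in the drawn change. By the drawing, C3-H4 forms, and Cu4-H4 and Cu4-C3 break.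

The drawing leaves several matters open. Which alkene carbon receives the hydrogen, and which one keeps copper? The direction of addition was fixed by the drawing and not found by the calculation, and the direction that puts Cu4 on C3 is not covered here. Could the copper hydride act first on the amide carbonyl or on the triazole? Whether the hydride would take another group of the molecule first was not examined. What spin state do the points of the path share? The complex was taken as a singlet at all three points.

The energies and structures were taken from the neural network potential OrbMol v2; the potential was trained to reproduce ωB97M-V/def2-TZVPD, and a small network, taught at that level on copper hydride insertions that leave copper on the inner carbon and on like steps at other metals, but on none that leave copper on the end carbon, corrected both geometries and energies. The geometry is read first at the hydrogen in motion. In the reactant form Cu4-H4 is 1.59 Å, at the saddle point 1.61 Å, and C3-H4 is 1.68 Å in the transition structure. The contact between copper and the inner alkene carbon comes next. Cu4-C3 is 2.21 Å in the reactant form and 2.11 Å in the transition state. The alkene itself follows. In the reactant form C3-C1 is 1.36 Å, at the saddle point 1.42 Å. No bond lengths are given for the end, as too few were checked.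

The energies complete the picture. Counting starts at the starting form, in gas-phase electronic energy. The path passes over a saddle point 11.0 kcal/mol above the start. The path began from one starting conformer. The second minimum sits 13.0 kcal/mol below the first. The product form has a barrier of 24.0 kcal/mol for the way back. The electronic energies include no zero-point energy, and a hydrogen moves in this step. The remaining steps of the cycle were not computed.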